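`CC(C)(C)O[C@H:5]1[CH:8]=[CH:1][CH2:3]1>>CC(C)(C)O/[CH:5]=[CH:8]/[CH:1]=[CH2:3]`

`Clc1ccccc1[C@H:5]1[CH:8]=[CH:1][CH2:3]1>>Clc1ccccc1/[CH:5]=[CH:8]/[CH:1]=[CH2:3]`

The two reactions drawn here belong to one class: read from left to right, each is an electrocyclic ring opening of a cyclobutene.

The single change between the two structures is the group on C5: the tert-butoxy member carries a tert-butoxy group there, attached through its oxygen, and the 2-chlorophenyl member carries a 2-chlorophenyl group, attached through a benzene ring carbon whose neighbour in that ring bears the chlorine. Each reactant is a cyclobutene with one substituent: a four-membered carbon ring that holds one double bond. Around the ring run C5, C8, C1 and C3. C5 bears the group and one hydrogen, C8 and C1 are the two alkene carbons, and C3 is a methylene. In both reactions the C5-C3 bond breaks, and no new bond forms between separate atoms. C5-C8 rises to a double bond, C1-C3 rises to a double bond, and C8-C1 drops to a single bond. The changed group therefore sits directly on C5, an atom that loses a bond. The ring is gone in each product, an open-chain conjugated diene with a methylene end at C3 and the group at the other end, on C5. The C5-C8 double bond of each diene is drawn trans.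

Both kinds of energy are asked on one set of geometries, optimised at B3LYP-D3(BJ)/def2-SVP, with the harmonic frequencies from there; for either member a barrier is the height above the reactant at its lowest located minimum; the barriers are told at B3LYP-D3(BJ)/def2-SVP, in the gas phase, all of them; gaps of 1.0 kcal/mol or less are left uncalled; a free energy here means 298.15 K and an ideal gas at 1 atm for every molecule. For the tert-butoxy member the barrier in electronic energy is 23.4 kcal/mol, for the 2-chlorophenyl member it is 28.0 kcal/mol; the tert-butoxy member's is the lower by 4.6 kcal/mol. The tert-butoxy member's barrier stands at 21.6 kcal/mol and the 2-chlorophenyl member's at 26.4 kcal/mol in free energy; between the two lies a gap of 4.8 kcal/mol, the tert-butoxy member being the lower. From electronic energy to free energy the tert-butoxy member's barrier moves by -1.8 kcal/mol and the 2-chlorophenyl member's by -1.6 kcal/mol: the gap (the 2-chlorophenyl member's barrier less the tert-butoxy member's) goes from +4.6 kcal/mol to +4.8 kcal/mol and so moves by 0.2 kcal/mol. With 177 pairs of 120 reactions of this class counted, 1.7 kcal/mol is the median size of a barrier's move and 0.4 kcal/mol that of a gap's; eight of ten gaps move by 0.7 kcal/mol or less; 110 of the pairs have a gap that is called in electronic energy: in free energy the order is kept in 100 of these, turned round in none and too close to call in 10; this pair is among those counted. As for a further pair of this class, the gap in free energy is usually found within 0.7 kcal/mol of the gap in electronic energy; a barrier by itself moves by 1.7 kcal/mol in the median, at least twice as far as a gap (0.4 kcal/mol); these numbers leave aside how near the harmonic treatment comes to the truth. Here the gap moves by 0.2 kcal/mol and so lies within the 0.7 kcal/mol that eight of ten keep; the tert-butoxy member has the lower barrier in electronic energy and in free energy alike: the order holds.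

How often such an estimate holds was counted on some computed cases of the class; for further cases it may hold less often.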